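The forecaster could see the structures of the two reactants and the product, the bonds that change, the level and the medium, and it could see no number of the calculation. The reaction as drawn is `O=C(O)c1ccc(cc1)Cn1c(cnc1CCCC)/[CH:1]=[CH:2]/C(=O)O.[CH:3]1=[CH:4]C[CH:5]=[CH:8]1>>C1[C@H:4]2[CH:3]=[CH:8][C@@H:5]1[C@H:2](C(=O)O)[C@H:1]2c1cnc(n1Cc1ccc(cc1)C(O)=O)CCCC`. The reaction is a Diels-Alder reaction.

In the substrate, C1 and C2 are the two alkene carbons of the side chain. C1 bears the imidazole ring, and C2 bears the carboxylic acid group. In the cyclopentadiene, C4, C3, C8 and C5 make up the chain of four unsaturated carbons, whose ends C4 and C5 are joined through a methylene group. The new bonds C1-C4 and C2-C5 form between the two molecules. C1-C2 becomes single, C4-C3 and C8-C5 each drop to a single bond, and C3-C8 rises to a double bond.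

The forecaster reasoned that the carboxylic acid group would lower the acceptor orbital of the alkene, so that the diene would feed electrons mainly into C1. The imidazole ring on C1 was expected to deactivate the alkene, since its conjugation with the alkene would be lost on reaction. The substituent on C1 should also hinder the approaching diene. The forecaster reasoned from a plain acrylate with this diene as its reference for the barrier. It reasoned that substitution and lost conjugation would add to that reference. It reasoned too that dispersion contact between the large substrate and the diene would take a little back. The forecaster reasoned that polarisation from both substituents would make C1 the electrophilic end. It expected C1-C4 to be shorter than C2-C5 at the saddle point. The substituent on C1 should temper that difference.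

The energies come next. Both energies and geometries were produced by OrbMol v2 (a neural network potential). The potential imitates ωB97M-V with def2-TZVPD. A small network trained on related steps at the potential's target DFT level corrected geometries and energies alike. The measure is gas-phase electronic energy, from the isolated molecules. The climb for this step comes out as a 12.3 kcal/mol barrier. The blind forecast of 15.0 kcal/mol for the barrier came out 2.7 kcal/mol too high. The reaction itself comes with a -27.0 kcal/mol reaction energy between the isolated, relaxed molecules of the two sides. A single initial conformer stands behind the barrier.

The bonds at the saddle point can now be taken one by one. The charges and the Wiberg bond orders are from GFN2-xTB. The two new bonds appear as C1-C4 with a bond order of 0.34 at the saddle point and C2-C5 with a bond order of 0.29. The alkene bond and the two double bonds of the diene appear as C1-C2 with a bond order of 1.40, C4-C3 with a bond order of 1.45 and C8-C5 with a bond order of 1.46. Alongside them stands C3-C8 with a bond order of 1.40.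

The distances of the two new bonds remain. As a reference, the computation shows C1-C4 measuring 1.57 Å at the product end of the path and a C2-C5 distance of 1.57 Å at the path's end. The optimised saddle point shows C1-C4 measuring 2.16 Å. The guess of 2.15 Å for C1-C4 proved 0.01 Å too short. The other new bond comes in with C2-C5 measuring 2.23 Å at the transition state. The forecast of 2.32 Å for C2-C5 turned out 0.09 Å too long. The carbonyl group on the alkene lies under the diene (endo), and the other approach is not told here.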